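Start with the reactant, `N#C[C:3]1([N+:5](=[O:4])[O-:7])CCC[CH2:6]1`. Its ring holds five carbon atoms. You see that C3 carries two groups, a cyano group and a nitro group, and that the nitro group is bound through N5, with O4 and O7 on that nitrogen. Next to C3 in the ring stands C6, and C6 carries H6. Now look at the whole step as drawn: `N#C[C:3]1([N+:5](=[O:4])[O-:7])CCC[CH2:6]1>>N#C[C:3]1=[CH:6]CCC1.[N:5](=[O:4])[OH:7]`. The step drawn here, read from left to right, is a five-centre loss of nitrous acid from a nitroalkane.

What has to change? Count it off the drawing: H6-O7 forms, H6-C6 breaks and C3-N5 breaks, while C6-C3 rises to a double bond in the ring of the product. That leaves you with some open questions. Does H6 leave C6 on its own, or does it arrive at O7 in the same motion? How far has each bond come at the saddle point? And how high is the climb?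

Take the geometry of the saddle point. The optimised structure has 1.27 Å for H6-O7 and 1.35 Å for H6-C6 and 2.28 Å for C3-N5 at the transition state. For scale, take an H6-C6 distance of 1.10 Å at the reactant end of the path and a C3-N5 distance of 1.56 Å.

Does the path break into separate stages? In the calculation, along the path the bonds change in one stage, and along the path H6-C6 and H6-O7 change together.

How far has each bond travelled? For this you need a measure: bond orders are Wiberg bond orders in the IAO basis and charges are IAO charges, at B3LYP-D3(BJ)/def2-SVP. Bond by bond, H6-O7 stands at 51% of its change in bond order at the transition state; H6-C6 stands at 56% of its change in bond order; C3-N5 stands at 76% of its change in bond order. On average the three forming and breaking bonds stand at 61% of their change in bond order. The step has a synchronicity of 0.88 at the transition state, and this is a late transition state.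

What charge does H6 carry on its way from carbon to oxygen? The computed values are H6 with a charge of 0.16 e at the reactant end of the path and H6 with a charge of 0.28 e at the transition state.

Now, how high is the climb? For energies, here the level is ωB97M-V/def2-TZVP//B3LYP-D3(BJ)/def2-SVP in the gas phase, energies are told in electronic energy and a barrier is measured from the reactant at its lowest located minimum, save where something else is named. The calculation gives a barrier of 42.6 kcal/mol above the reactant at its lowest located minimum, in electronic energy at ωB97M-V/def2-TZVP//B3LYP-D3(BJ)/def2-SVP in the gas phase.

And where does the step end? It closes with an 11.1 kcal/mol reaction energy between the separate, relaxed molecules of the two sides, in electronic energy at ωB97M-V/def2-TZVP//B3LYP-D3(BJ)/def2-SVP in the gas phase.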